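The forecaster thought at once of a carboxyl group hopping from carbon to oxygen. The starting material is `C=C(C(C)=O)C(=O)O`, drawn with labels as `C=[C:7]([C:4](=O)O)[C:9](C)=[O:1]`. C7 is the inner alkene carbon, and it carries both the acid carbon C4 and the ketone carbon C9, whose oxygen is O1. In the product `C=[C:7]=[C:9](C)[O:1][C:4](=O)O` the acid carbon has moved. C4-C7 breaks and C4-O1 forms. C9-C7 rises to a double bond, and C9-O1 drops to a single bond. What comes out is an allene with an oxygen-bound carboxyl group on it.

The forecaster pictured C4 bridging C7 and O1 in a tight four-atom arrangement. It reasoned that C4 would have to give up its hold on C7 before O1 could offer much in return. It thought that the electrons could not spread round such a ring in any helpful way. The forecaster judged that some relief should come from O1 attacking the acid carbon, and it expected this to keep the barrier from being extreme. The forecaster reasoned that the product would give up the conjugation of the enone and of the unsaturated acid, so it expected a costly step with the saddle point pushed toward the product side. For the geometry it expected C4 to sit roughly between its two partners, and it guessed that the oxygen contact would be the somewhat tighter of the two.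

Now to what the calculation delivers, beginning with the shape. At the saddle point the reacting atoms form a ring of four atoms: C4, C7, C9 and O1. The vibration that carries the molecule across it has a single imaginary frequency of 718i cm-1. Within that motion, C4-C7 makes up 67% of the stretching of the two forming and breaking bonds in the imaginary mode.

The bond that has to go is C4-C7. The optimised structures have C4-C7 measuring 1.51 Å at the reactant end of the path and C4-C7 measuring 2.00 Å at the transition state. On this distance, the forecast of 2.05 Å for C4-C7 is 0.05 Å longer than the calculated value and counts as a hit.

The new contact is the other side of the ring. The computed geometry shows C4-O1 measuring 1.58 Å, against C4-O1 measuring 1.34 Å at the product end of the path. The blind forecast of 1.95 Å for C4-O1 at the transition state is 0.37 Å longer than the calculated value.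

How far along is the bonding itself? A word on definitions: charges are IAO charges and bond orders are Wiberg bond orders in the IAO basis, at B3LYP-D3(BJ)/def2-SVP. The saddle point has C4-O1 with a bond order of 0.64 at the transition state and C4-C7 with a bond order of 0.40. The two bonds of the backbone stand in between their drawn forms, with C9-C7 with a bond order of 1.36 and C9-O1 with a bond order of 1.32. As a measure of progress, the two forming and breaking bonds have made 60% of their change in bond order on average. The four changes come with a synchronicity of 0.99 at the transition state, and along the path the bonds change in one stage. So the guess that C4 would have to let go of C7 before O1 could offer much in return does not hold. Concerning the place of the saddle point on the path: the blind forecast that the transition state would be late holds: the saddle point is late.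

The charges on the migrating carbon and on the carbon it leaves can be followed too. C4 goes from a charge of 0.52 e on C4 at the reactant end of the path to a charge of 0.61 e on C4 at the transition state. C7 carries a charge of -0.09 e on C7 at the reactant end of the path and a charge of -0.20 e on C7 at the transition state.

What is left is the cost. For the convention, energies are given in electronic energy at ωB97M-V/def2-TZVP//B3LYP-D3(BJ)/def2-SVP in the gas phase, unless something else is named, and a barrier is counted from the minimum at the reactant end of the path. From end to end the step comes with a 22.8 kcal/mol reaction energy in electronic energy between the minima at the two ends of the path at ωB97M-V/def2-TZVP//B3LYP-D3(BJ)/def2-SVP in the gas phase. The climb to the four-atom ring is a 68.8 kcal/mol barrier in electronic energy above the minimum at the reactant end of the path at ωB97M-V/def2-TZVP//B3LYP-D3(BJ)/def2-SVP in the gas phase. Set against that number, the blind forecast of 52.0 kcal/mol for the barrier in electronic energy above the minimum at the reactant end of the path at ωB97M-V/def2-TZVP//B3LYP-D3(BJ)/def2-SVP in the gas phase lies 16.8 kcal/mol under the calculated value.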